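In `N=[C:9]=[N:7][C:2](=O)[OH:3]>>[H]/N=[C:9](/[N:7]=[C:2]=O)[OH:3]` the bond to make is O3-C9 and the bond to break is C2-O3. Its class: steps of two public data sets, computed anew, in which bonds between the same elements form, break and change their order in the same pattern.

The reactant is a carbodiimide with a carboxylic acid group on one nitrogen. Reading along the open chain, the unlabelled terminal nitrogen carries a hydrogen and is double-bonded to C9. C9 is also double-bonded to N7 and has no further substituent. N7 carries no hydrogen and has a single bond to C2. C2 is the acid carbon: it bears the unlabelled carbonyl oxygen by a double bond and O3 by a single bond, and O3 carries a hydrogen. That makes six heavy atoms and two hydrogens, with no other group anywhere on the molecule.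

The step carries O3, with its hydrogen, from C2 to C9. N7-C9 drops to a single bond, and C2-N7 rises to a double bond. Neither hydrogen changes its atom: one stays on O3, the other on the terminal nitrogen. The double bond between C9 and the terminal nitrogen and the double bond between C2 and the carbonyl oxygen are drawn the same on both sides of the arrow. At the saddle point the reacting atoms C2, O3, C9 and N7 form a ring of four atoms.

The product is an isocyanate: C2 now bears two double bonds, one to N7 and one to the carbonyl oxygen, and C9 now bears the hydroxyl group, the imine nitrogen and N7.

Barriers from the minimum at the reactant end of the path, in electronic energy, in the gas phase, on geometries optimised at B3LYP-D3(BJ)/def2-SVP. 39.4 kcal/mol at B3LYP/def2-SVP, 39.0 kcal/mol at B3LYP-D3(BJ)/def2-SVP: this step's barrier moves by -0.4 kcal/mol between the two. The 72 steps of its class computed alike show -0.7 kcal/mol in the median for that change, eight of ten between -1.3 kcal/mol and -0.2 kcal/mol: this step lies inside that span. In eight of ten or more of these steps the class's median, added to the barrier at B3LYP/def2-SVP, gave the barrier at B3LYP-D3(BJ)/def2-SVP to within 0.6 kcal/mol: on a next step of the class computed alike allow for that much. This step's own sum, 38.7 kcal/mol, misses its barrier at B3LYP-D3(BJ)/def2-SVP by 0.3 kcal/mol: within the allowance; with nothing added the two barriers lie 0.4 kcal/mol apart; this step is one of the 72 steps counted.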